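Take the reaction `CC(=O)[N-:3]/[N+:1](C)=[N:7]/C(F)(F)F.FC(F)[C:8]#[CH:2]>>CC(=O)[N:3]1[N:1](C)[N:7](C(F)(F)F)[CH:2]=[C:8]1C(F)F` and name what has to be made: a new bond N7-C2 and a new bond N3-C8. As drawn, from left to right, this step is a 1,3-dipolar cycloaddition of an azimine to an alkyne. And what has to be broken? As drawn, nothing breaks outright: every atom keeps the neighbours it had, and the changes elsewhere are changes of bond order. N7-N1 drops to a single bond, and C2-C8 drops to a double bond. N3-N1 is drawn single on both sides of the arrow.

Now look at each molecule in turn. What is `CC(=O)[N-:3]/[N+:1](C)=[N:7]/C(F)(F)F`? It is the azimine, a chain of three nitrogens: N3, N1 and N7. N3 bears the formal negative charge and an acetyl group. N1, the middle nitrogen, bears the formal positive charge and a methyl group, and a double bond joins it to N7. N7 bears a trifluoromethyl group. You can see that each nitrogen of the chain carries a substituent of its own, and that the two outer nitrogens, N3 and N7, are the atoms that take up the new bonds.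

And `[CH:2]#[C:8]C(F)F`? It is the alkyne, with its triple bond between C8 and C2. C2 carries one hydrogen and nothing else. C8 carries a difluoromethyl group, whose carbon bears two fluorines and a hydrogen.

Which atom goes to which? As drawn, N7, with its trifluoromethyl group, meets C2, with its hydrogen. N3, with its acetyl group, meets C8, with its difluoromethyl group.

Read the product `CC(=O)[N:3]1[C:8](C(F)F)=[CH:2][N:7](C(F)(F)F)[N:1]1C` round its ring: N3, N1, N7, C2, C8 and back to N3. Every substituent stays on its atom: acetyl on N3, methyl on N1, trifluoromethyl on N7, hydrogen on C2, difluoromethyl on C8. The product is drawn with no formal charges, and the one multiple bond in its ring is C2-C8.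

Between these two ends lies the saddle point, where the reacting atoms N3, N1, N7, C2 and C8 form a ring. How far have N7-C2 and N3-C8 come there?

A bond's progress is the share made of its change in Wiberg bond order from end to end of the path; the energies, electronic, in the gas phase, at B3LYP-D3(BJ)/def2-SVP, count from the complex of the two partners. 14.7 kcal/mol up to the saddle point, -61.1 kcal/mol from end to end of the path. The saddle point has N7-C2 at 2.14 Å (bond order 0.33) and N3-C8 at 2.19 Å (bond order 0.29). The 158 steps of its class, computed alike, have a median of 30% for how far the two forming bonds have come at the saddle point, and eight of ten lie between 28% and 32%; here it is 30% on the mean: this step lies inside that span. These steps split at their median reaction energy, -51.5 kcal/mol: the more downhill half has its saddle points at a median of 29%, the other half at 30%: within a point of each other: in this class the two halves do not part; this step is of the more downhill half. Over 87 classes computed alike the classes' saddle points lie at a median of 27% in the most downhill third of the classes, by their median reaction energies (-107.9 kcal/mol to -31.5 kcal/mol), of 39% in the middle third and of 51% in the third at the uphill end (-9.5 kcal/mol to +39.7 kcal/mol); this step's class, at -51.5 kcal/mol, stands in the first third; for related steps textbooks know this direction, the more downhill the earlier the saddle point, as the Hammond postulate. Within 2 points of the median of this step's class: there lie eight of ten or more of its steps, and so much a next step of the class has to allow for.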